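Notes for later. Start at the reactant end of the path, with the structure on the left of the arrow and every drawn bond in its place. The step as drawn: `CC(C)O[C@H](C)[CH:2]=[O+:1][BH-:5](C)C>>CC(C)O[C@H](C)[CH2:2][O:1][B:5](C)C`.

Read the left side atom by atom. B5 carries two methyl groups, H5 and O1, and it bears a formal negative charge. O1 is double-bonded to C2 and bears the formal positive charge. C2 carries one hydrogen of its own and is joined to a stereocentre, a carbon with a methyl group and an isopropoxy group on it.

Now the right side. The former H5 is bonded to C2, which then carries two hydrogens. C2-O1 is drawn single, O1 links C2 to B5, and B5 carries its two methyl groups and O1. Neither O1 nor B5 has a formal charge there.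

Comparing the two sides, H5-C2 forms and B5-H5 breaks. C2-O1 drops to a single bond. B5-O1 is drawn single on both sides.

The step drawn here, read from left to right, is a hydride shift from boron to carbon in the Lewis adduct of a borane and a carbonyl compound.

Two things are open from the structures alone: the place of the transition state along the path, and the height of the barrier. Conventions come next, for reading these notes later.

For the numbers, what follows is electronic energy at B3LYP-D3(BJ)/def2-SVP in the gas phase wherever nothing else is named, with each barrier counted from the minimum at the reactant end of the path. For the bonds, the bond orders are of Wiberg's kind, in the IAO basis. The path runs in one stage.

Where does the transition state lie? The transition state lies at 20% of the stretch of the path in which the bonds change.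

Where do H5, B5 and C2 stand at that point? At 20% of the stretch of the path in which the bonds change the electronic energy at B3LYP-D3(BJ)/def2-SVP in the gas phase is 11.7 kcal/mol above the minimum at the reactant end of the path, with H5-C2 at 1.96 Å (bond order 0.10), B5-H5 at 1.26 Å (0.80).

How high is the climb from the reactant end? The calculation gives an 11.7 kcal/mol barrier in electronic energy above the minimum at the reactant end of the path at B3LYP-D3(BJ)/def2-SVP in the gas phase. Beside it stands an 11.3 kcal/mol barrier in electronic energy above the minimum at the reactant end of the path at ωB97M-V/def2-TZVP//B3LYP-D3(BJ)/def2-SVP in the gas phase.

How far have the bond changes come at the transition state? Judged by how far the bond changes have come at the transition state, 13% on average (under 40% early, over 60% late), the transition state is early; the per cent of the stretch says where it lies on the way, which is another measure.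

What do H5, C2 and B5 show at the next point worth stopping at? At 76% of the stretch of the path in which the bonds change the electronic energy at B3LYP-D3(BJ)/def2-SVP in the gas phase is 14.8 kcal/mol below the minimum at the reactant end of the path, with H5-C2 at 1.15 Å (bond order 0.78), B5-H5 at 1.71 Å (0.12).

Careful: the point at 76% of that stretch is not the path's end: its energy stands 31.5 kcal/mol above the minimum at the product end of the path. The step has a reaction energy in electronic energy between the minima at the two ends of the path at B3LYP-D3(BJ)/def2-SVP in the gas phase that comes to -46.3 kcal/mol.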